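Question: for the rearrangement `O=[CH:3]/[CH:2]=[C:9]1/C[NH:1]1>>O=[CH:3][NH:1]C[C:9]#[CH:2]`, what would one forecast from the structures alone for the barrier, for the lengths of the changing bonds and for the position of the transition state, and what does the calculation give?

On seeing the structures, the forecaster thought of a shift of the formyl group from carbon to nitrogen joined to an opening of the three-membered ring. The forecaster reasoned that the lone pair on N1 would approach the formyl carbon C3, with the carbonyl oxygen expected to take up charge. It reasoned that this contact should stand well developed at the transition state, while the ring bond from N1 to C9 would be only partly stretched. For the barrier, the forecaster argued that opening the small ring and making an amide should help the step. Against that, the forecaster judged that bending the formyl group into a bridging position would be costly, and that forcing an alkyne into a cyclic transition state would be awkward. The forecaster concluded that bond making and bond breaking would be about balanced, so that the transition state should be central.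

Now the structures as drawn. In the reactant `O=[CH:3]/[CH:2]=[C:9]1/C[NH:1]1`, N1 and C9 are two of the three ring atoms, C9 carries a double bond outside the ring to C2, and C2 bears the formyl carbon C3. In the product `O=[CH:3][NH:1]C[C:9]#[CH:2]`, C3 sits on N1, and C9 and C2 share a triple bond at the end of an open chain. Between these two pictures C3-C2 breaks, N1-C9 breaks and C3-N1 forms. The reacting atoms C3, C2, C9 and N1 form a ring of four atoms at the transition state.

Geometry comes next. The calculation gives a C3-C2 distance of 1.46 Å in the reactant as the data set optimised it and an N1-C9 distance of 1.38 Å. For the saddle point it gives lengths of 1.62 Å for C3-C2 and 2.17 Å for N1-C9 and 1.92 Å for C3-N1 at the transition state, with a single imaginary frequency of 377i cm-1. The new bond can be set beside its final value, which the calculation gives as a C3-N1 distance of 1.37 Å in the product as the data set optimised it.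

How far has each bond changed at the saddle point? For what comes now, by bond order is meant the Wiberg bond order in the IAO basis, by charge the IAO charge, at B3LYP-D3(BJ)/def2-SVP on the data set's geometries. The calculation finds an N1-C9 bond order of 0.37 at the transition state, a C3-N1 bond order of 0.51 and a C3-C2 bond order of 0.75. For the bond that gains triple-bond character in the drawing it finds a C9-C2 bond order of 2.10. On the ring bond: N1-C9 stands at 68% of its change in bond order. On the other two: C3-N1 stands at 41% of its change in bond order, and C3-C2 stands at 32% of its change in bond order. Two statements can be made on the ring bond against its neighbours: N1-C9 is further along than C3-N1 at the transition state, and N1-C9 is further along than C3-C2 at the transition state. As an average, the three forming and breaking bonds have made 47% of their change in bond order on average at the transition state. The charge on nitrogen can be set side by side in two pictures: the calculation gives a charge of -0.36 e on N1 in the reactant as the data set optimised it and a charge of -0.43 e on N1 at the transition state.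

Now the energies; for these, the level is B97-D3/def2-mSVP in the gas phase and the energies are given in electronic energy, unless something else is named; a barrier is counted from the reactant as the data set optimised it. The saddle point and the energies at B97-D3/def2-mSVP come from the data set of Grambow, Pattanaik and Green, which checked that the motion of the imaginary mode fits the bonds that change and reports no path followed down from the saddle point; ours, on the data set's geometries, are the bond orders, the charges and any energy named at B3LYP-D3(BJ)/def2-SVP. The data set lists this step in the opposite direction: the side told here as the reactant is the one that it lists as the product, and the barrier told here is counted from the data set's own energies of the saddle point and of that side. The calculation gives a 60.9 kcal/mol barrier in electronic energy at B97-D3/def2-mSVP in the gas phase (above the reactant as the data set optimised it). For the balance of the two sides it gives a reaction energy of -7.8 kcal/mol in electronic energy at B97-D3/def2-mSVP in the gas phase (between the two sides as the data set optimised them). For the way back it gives a reverse barrier in electronic energy at B97-D3/def2-mSVP in the gas phase (above the product as the data set optimised it) that comes to 68.8 kcal/mol.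

The verdicts, item by item. On the new bond to nitrogen: the blind forecast of 1.98 Å for C3-N1 at the transition state came out 0.06 Å too long, which counts as a hit. On the ring bond: the forecast of 1.72 Å for N1-C9 came out 0.45 Å too short. On the position of the saddle point: the blind forecast that the transition state would be central holds: the transition state is central. On the barrier: the blind forecast of 38.0 kcal/mol for the barrier in electronic energy at B97-D3/def2-mSVP in the gas phase (above the reactant as the data set optimised it) came out 22.9 kcal/mol too low.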